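The forecaster thought first of a ring closure in one go: a linear three-atom unit adding across a carbon-carbon double bond. Before going on with that reasoning I want the atoms pinned down. The reaction is `Clc1cccc([C:7]#[N+:6][O-:2])c1.CS[CH:8]=[CH2:5]>>CS[C@H:8]1[C:7](c2cccc(Cl)c2)=[N:6][O:2][CH2:5]1`, and partner A is `[O-:2][N+:6]#[C:7]c1cccc(Cl)c1`, which bears O2, N6 and C7, and partner B is `[CH2:5]=[CH:8]SC`, which bears C5 and C8. Reading the drawings: C7 carries the chlorophenyl ring and is joined to N6, which is joined to O2. C8 carries the methylthio group and C5 is the methylene end of the alkene. C7-C8 forms and O2-C5 forms, so the product holds a five-membered ring with the methylthio group on the carbon next to C7.

Now the rest of the forecast. The forecaster reasoned that the sulfur lone pair would make the methylene end the nucleophilic carbon of the alkene. It reasoned that the dipole carbon would be the electrophilic end of its partner. In this orientation the nucleophilic carbon would meet oxygen, so the forecaster expected a poorer electronic pairing than in the other orientation. The forecaster judged that this should push the barrier up, but it thought that additions of this kind should stay intrinsically easy and release a lot of energy. The chlorine was thought to sit too remotely on the ring to count. On the geometry, the forecaster expected electron flow from the methylene end toward oxygen, so the oxygen-carbon contact should be the shorter of the two and the carbon-carbon contact should be the longer. Both distances were expected to remain long. The forecaster argued that making two sigma bonds should release so much energy that the saddle point would come early on the path.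

On to what the calculation holds, geometry to begin with. In it the path has a single stage, and the saddle point carries a single imaginary frequency of 435i cm-1. The reacting atoms form a ring of five atoms there. The optimised saddle point has C7-C8 measuring 2.22 Å at the transition state, to be set beside C7-C8 measuring 1.51 Å at the product end of the path. For this carbon-carbon distance, the blind forecast of 2.30 Å for C7-C8 at the transition state came out 0.08 Å too long, which counts as a hit. The other contact shows O2-C5 measuring 2.24 Å, against O2-C5 measuring 1.44 Å at the product end of the path. The blind forecast of 2.20 Å for O2-C5 at the transition state came out 0.04 Å too short, which counts as a hit.

Next question for my notes: how far has the bonding itself come at that point? A convention is needed here: the bond orders are of Wiberg's kind, in the IAO basis and the charges are IAO charges, at B3LYP-D3(BJ)/def2-SVP. On that scale C7-C8 has covered 31% of the way to its product bond order at the transition state, and O2-C5 has covered 27% of the way to its product bond order. The unsaturated bonds of the two partners stand at a C7-N6 bond order of 2.04 and a C8-C5 bond order of 1.62. The average is worth noting too: the two forming bonds have made 29% of their change in bond order on average. Concerning the position of the saddle point along the path, the blind forecast that the transition state would be early holds: the transition state is early.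

A quick look at where the electrons go: partner A has taken up 0.06 e of charge at the transition state, and partner B has given up 0.06 e of charge at the transition state.

Energies come at the end of these notes. The convention: what follows is electronic energy at ωB97M-V/def2-TZVP on geometries from B3LYP-D3(BJ)/def2-SVP in the gas phase wherever nothing else is named, with each barrier counted from the complex of the two partners. Between the two ends, the computed path has a -42.8 kcal/mol reaction energy in electronic energy between the minima at the two ends of the path at ωB97M-V/def2-TZVP//B3LYP-D3(BJ)/def2-SVP in the gas phase. The climb to the saddle point comes out as a barrier of 22.5 kcal/mol in electronic energy above the complex of the two partners at ωB97M-V/def2-TZVP//B3LYP-D3(BJ)/def2-SVP in the gas phase. Here the blind forecast of 14.0 kcal/mol for the barrier in electronic energy above the complex of the two partners at ωB97M-V/def2-TZVP//B3LYP-D3(BJ)/def2-SVP in the gas phase came out 8.5 kcal/mol too low.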